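What would somebody make of `O[C:5]1=[N+:6]=[C-:2][CH2:4][NH:1]1>>[H]/[N:1]=[C:5](\O)[N:6]=[C:2]=[CH2:4]` on seeing only the drawing? The forecaster thought first of a small, polarized ring of five atoms that opens. The reactant `O[C:5]1=[N+:6]=[C-:2][CH2:4][NH:1]1` is drawn with a negative formal charge on C2 next to a positive one on N6, and with a saturated carbon C4 bonded to the amine nitrogen N1. The product `[H]/N=C(\O)N=C=C` is an open chain drawn without formal charges.

The forecaster pictured the lone pair on C2 pushing toward C4 while N1 would keep the electrons of the breaking bond. The forecaster reasoned that the opening should release a great deal of energy, since charge separation would be relieved in a conjugated open chain. The forecaster argued that C2 would already be placed to expel N1 from C4, so the climb was expected to be an easy one. It reasoned also that a sigma bond between carbon and nitrogen would still need to be broken to a good extent, so the barrier should keep some height. The forecaster inferred from the large driving force that the transition state should come early. The breaking bond was expected to be stretched only moderately there.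

What has to be known before any of this can be weighed? To begin with, whether anything lies between the two ends: the path runs in one stage. The reacting atoms form a ring of five atoms at the saddle point.

How long is the bond that breaks? The optimised structures have C4-N1 measuring 1.47 Å at the reactant end of the path and C4-N1 measuring 1.93 Å at the transition state. On that distance, the forecast of 2.00 Å for C4-N1 was 0.07 Å too long, which counts as a hit.

A length alone says nothing about how the electrons are shared, and that calls for a convention: charges are IAO charges and bond orders are Wiberg bond orders in the IAO basis, at B3LYP-D3(BJ)/def2-SVP. With it, the saddle point shows a C4-N1 bond order of 0.46 at the transition state. What of the neighbouring bonds of the ring? The calculation finds a C4-C2 bond order of 1.49, an N6-C2 bond order of 1.73 and a C5-N1 bond order of 1.62. The remaining ring bond comes with a C5-N6 bond order of 1.09. Where do the electrons of the breaking bond go? The nitrogen carries a charge of -0.30 e on N1 at the reactant end of the path and a charge of -0.42 e on N1 at the transition state. The carbon at the other end carries a charge of -0.18 e on C4 at the reactant end of the path and a charge of -0.17 e on C4 at the transition state.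

How far along its way is the breaking bond? By the computed bond orders, C4-N1 stands at 51% of its change in bond order. The blind forecast that the transition state would be early does not hold: the saddle point is central.

Now the energies, and once more a convention is needed: barriers are counted from the minimum at the reactant end of the path; unless something else is named they are given in electronic energy, in the gas phase, at ωB97M-V/def2-TZVP//B3LYP-D3(BJ)/def2-SVP. What separates the two ends? The ring opening comes with a -19.8 kcal/mol reaction energy in electronic energy between the minima at the two ends of the path at ωB97M-V/def2-TZVP//B3LYP-D3(BJ)/def2-SVP in the gas phase. How high is the climb, and does the answer depend on the functional? The geometry level itself yields a barrier of 12.6 kcal/mol in electronic energy above the minimum at the reactant end of the path at B3LYP-D3(BJ)/def2-SVP in the gas phase. A second functional returns a barrier of 16.5 kcal/mol in electronic energy above the minimum at the reactant end of the path at M06-2X/def2-TZVP//B3LYP-D3(BJ)/def2-SVP in the gas phase. The reference level has a barrier of 16.4 kcal/mol in electronic energy above the minimum at the reactant end of the path at ωB97M-V/def2-TZVP//B3LYP-D3(BJ)/def2-SVP in the gas phase. Against this value, the blind forecast of 13.0 kcal/mol for the barrier in electronic energy above the minimum at the reactant end of the path at ωB97M-V/def2-TZVP//B3LYP-D3(BJ)/def2-SVP in the gas phase was 3.4 kcal/mol too low.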